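`CS(=O)(=O)[N:6]=[N+:1]=[N-:3].C=[C:9]=[CH2:2]`

When an azide adds across allene, how much does the group on N6 move the barrier? We start from one member as drawn, the methylsulfonyl one: `CS(=O)(=O)[N:6]=[N+:1]=[N-:3].C=[C:9]=[CH2:2]>>C=[C:9]1[N:6](S(C)(=O)=O)[N:1]=[N:3][CH2:2]1`. Let us read it atom by atom. The terminal nitrogen N3 meets the methylene end C2, N6 meets the central carbon C9, and a new ring closes. N1, the middle nitrogen of the chain, bonds to neither carbon. Two bonds form, N6-C9 and N3-C2, and the reacting atoms make a ring of five atoms at the transition state. N6-N1 drops to a single bond, and C9-C2 drops to a single bond. The other double bond of allene stays outside the ring, as a methylene on C9.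

All four members share this change, with the same labels. What differs is the group on N6, and it stands directly on an atom that takes a new bond. Let us sort the members by the atom that ties this group to N6. In the methylsulfonyl member, `CS(=O)(=O)[N:6]=[N+:1]=[N-:3]`, and the phenylsulfonyl member, `[N-:3]=[N+:1]=[N:6]S(=O)(=O)c1ccccc1`, that atom is sulfur. In the 4-(methylthio)phenyl member, `CSc1ccc([N:6]=[N+:1]=[N-:3])cc1`, and the 4-(trifluoromethyl)phenyl member, `[N-:3]=[N+:1]=[N:6]c1ccc(C(F)(F)F)cc1`, it is a ring carbon, with the methylthio or the trifluoromethyl group para to N6.

Two questions stand open on the board. How high is the climb for each member, and which other quantity changes from member to member along with it?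

We need a convention for the energies: what follows is electronic energy at ωB97M-V/def2-TZVP on geometries from B3LYP-D3(BJ)/def2-SVP in the gas phase, with each barrier counted from the separated molecules, wherever nothing else is named. Let us set one member with sulfur on N6 beside one with a ring carbon there, and the barrier in electronic energy above the separated molecules at ωB97M-V/def2-TZVP//B3LYP-D3(BJ)/def2-SVP in the gas phase for the methylsulfonyl member, 21.1 kcal/mol, and that for the 4-(methylthio)phenyl member, 21.4 kcal/mol, are about the same. For the remaining pair, again one of each kind, the barrier in electronic energy above the separated molecules at ωB97M-V/def2-TZVP//B3LYP-D3(BJ)/def2-SVP in the gas phase for the 4-(trifluoromethyl)phenyl member, 21.6 kcal/mol, is higher than that for the phenylsulfonyl member, 20.5 kcal/mol. The whole series spans a range of 1.1 kcal/mol between the lowest and the highest value of the barrier in electronic energy above the separated molecules at ωB97M-V/def2-TZVP//B3LYP-D3(BJ)/def2-SVP in the gas phase in the series.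

Now we take one other quantity at a time, and the reaction energy comes next. In rising order of the reaction energy in electronic energy between the separate, relaxed molecules of the two sides at ωB97M-V/def2-TZVP//B3LYP-D3(BJ)/def2-SVP in the gas phase: the 4-(methylthio)phenyl member, -43.5 kcal/mol, and the 4-(trifluoromethyl)phenyl member, -43.1 kcal/mol, about the same; the phenylsulfonyl member, -41.1 kcal/mol; the methylsulfonyl member, -39.9 kcal/mol.

Then we turn to the transition state itself. How far has each member got there? The bond orders are of Wiberg's kind, in the IAO basis, at B3LYP-D3(BJ)/def2-SVP. The transition state is early in all four members. For the two members with sulfur on N6, the two forming bonds have made 30% of their change in bond order on average at the transition state of the methylsulfonyl member, and the two forming bonds have made 31% of their change in bond order on average at the transition state of the phenylsulfonyl member. For the two with a ring carbon on N6, the two forming bonds have made 30% of their change in bond order on average at the transition state of the 4-(methylthio)phenyl member, and the two forming bonds have made 30% of their change in bond order on average at the transition state of the 4-(trifluoromethyl)phenyl member.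

What about the distances behind those figures? In the sulfur pair, N3-C2 at the transition state of the methylsulfonyl member, 2.14 Å, is shorter than N6-C9, 2.21 Å, and the optimised structure of the other member has 2.19 Å for N6-C9 and 2.16 Å for N3-C2 at the transition state of the phenylsulfonyl member. In the ring-carbon pair, N6-C9 at the transition state of the 4-(methylthio)phenyl member, 2.19 Å, and N3-C2, 2.16 Å, are about the same, while N6-C9 at the transition state of the 4-(trifluoromethyl)phenyl member, 2.20 Å, is longer than N3-C2, 2.14 Å.

How evenly do the two new bonds change? The calculation finds a synchronicity of 0.82 at the transition state of the methylsulfonyl member and a synchronicity of 0.85 at the transition state of the phenylsulfonyl member. Beside these we write a synchronicity of 0.85 at the transition state of the 4-(methylthio)phenyl member and a synchronicity of 0.84 at the transition state of the 4-(trifluoromethyl)phenyl member.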